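`CC(C)O[C:5]1=[CH:8][CH2:9][S:3][CH:1]=[CH:2]1`

The one substituent on the ring is an isopropoxy group, bonded through its oxygen to C5, and C5 has C8 and C2 as its ring neighbours in the drawing: `CC(C)O[C:5]1=[CH:8][CH2:9][S:3][CH:1]=[CH:2]1>>CC(C)O/[C:5]([CH:8]=[CH2:9])=[CH:2]/[CH:1]=[S:3]`. The step drawn here, read from left to right, is a six-electron ring opening of a 2H-thiopyran, in which the bond from sulfur to the saturated ring carbon breaks, to an open-chain thiocarbonyl compound with a cis middle double bond.

On the left stands a six-membered ring of five carbons and one sulfur, with S3 between C9 and C1. C9 is a methylene carbon carrying two hydrogens; C8, C2 and C1 carry one hydrogen each, and C5 carries none. The ring holds two double bonds, one between C5 and C8 and one between C1 and C2. On the right stands an open chain running from S3 through C1, C2, C5 and C8 to C9, with the isopropoxy group as its branch at C5. S3-C9 breaks, and no new bond joins two atoms that were apart in the ring. S3-C1 rises to a double bond, C9-C8 rises to a double bond, and C5-C2 rises to a double bond. C8-C5 drops to a single bond, and C2-C1 drops to a single bond. C8 and C9 now make a vinyl group on C5, with C9 as a methylene end. S3 is bonded to C1 alone, as the sulfur of a thioaldehyde, and C1 keeps its one hydrogen.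

One set of geometries, optimised at B3LYP-D3(BJ)/def2-SVP, serves both levels; electronic energies in the gas phase are used throughout; reaction energies are differences between the reactant and the product, each at its lowest located minimum. For this step the calculation gives a reaction energy of 9.0 kcal/mol at B3LYP-D3(BJ)/def2-SVP and of 14.7 kcal/mol at ωB97M-V/def2-TZVP: the reaction energy shifts by +5.7 kcal/mol. In this class, with 290 steps counted, the median shift is +5.6 kcal/mol, with eight of ten between +3.8 kcal/mol and +7.0 kcal/mol; among those counted, this step lies inside that span. For a further step of this class, the class's rule gives its reaction energy at ωB97M-V/def2-TZVP as the one at B3LYP-D3(BJ)/def2-SVP plus 5.6 kcal/mol, give or take 1.8 kcal/mol, that span's farthest reach from its median; it is the shift's spread that the margin measures: how near either level comes to the true value is another matter. For this step the rule yields 9.0 kcal/mol plus 5.6 kcal/mol, that is 14.6 kcal/mol; at ωB97M-V/def2-TZVP the calculation gives 14.7 kcal/mol, 0.1 kcal/mol away, inside the margin.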